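The alkyne `CCOC(=O)[C:9]#[CH:4]` carries an ethyl ester group on C9 and a hydrogen atom on C4, so its two triple-bonded carbons bear different substituents. The ester group is joined to C9 through its carbonyl carbon. The other reactant, `[Cl:1][C:7][Cl:6]`, is a single carbon, C7, bearing two chlorine atoms, Cl1 and Cl6, and no hydrogen; as drawn, C7 has two bonds. The product side holds one molecule, `CCOC(=O)[C:9]1=[CH:4][C@@:7]1([Cl:1])[Cl:6]`. The step drawn here, read from left to right, is an addition of a singlet carbene to an alkyne (a cyclopropene forms). Two bonds are new on the product side, C7-C4 and C7-C9, and both end at the same carbon. C4-C9 is drawn triple in the alkyne and double in the product. The drawing marks no bond as broken. Every atom of the two reactants is present in the product, and no by-product stands on the right side of the drawing. The product contains a three-membered ring whose members are all carbon atoms. C7 has four bonds in the product, and it is the ring's only carbon outside the double bond. The carbonyl carbon of the ester group lies outside the ring. Each reaction energy is the difference between the separate, relaxed molecules of the two sides: what the product side has, less what the reactant side has; everything here is at B3LYP-D3(BJ)/def2-SVP in the gas phase, the geometries and harmonic frequencies too; the class is one in which two molecules become one. The correction of this step is +3.5 kcal/mol: its reaction energy is -70.4 kcal/mol in electronic energy and -66.9 kcal/mol with zero-point energy. The correction is a change in zero-point energy, the energy that every vibration keeps even at absolute zero: where two molecules join, part of their translation and rotation turns into new vibrations, which add to the product side's zero-point energy. Taking every class together, over 22,029 computed steps in which two molecules become one, none larger than 28 non-hydrogen atoms, the median of the corrections is +4.5 kcal/mol and four in five fall between +3.4 kcal/mol and +5.6 kcal/mol; for a similar step of a class not counted here: add 4.5 kcal/mol to its electronic reaction energy; margin 1.1 kcal/mol. That count is mostly of cycloadditions, though, and a whole class of any kind can lie outside its margin. +3.7 kcal/mol is the median correction of 239 counted steps of this one class; four in five of them lie from +3.4 kcal/mol to +3.9 kcal/mol; the step told here stands inside that range. The finer rule puts the reaction energy with zero-point energy of a further step of the class at its electronic reaction energy plus 3.7 kcal/mol, margin 0.3 kcal/mol (how far that range reaches from its median); a margin here is on the correction alone, not on the reaction energy's own accuracy. Worked on this step, the rule by the count of molecules gives -65.9 kcal/mol; computed: -66.9 kcal/mol; 1.0 kcal/mol apart, inside the count's margin of 1.1 kcal/mol. Worked with the class's median, -70.4 kcal/mol plus 3.7 kcal/mol comes to -66.7 kcal/mol, 0.2 kcal/mol from the computed -66.9 kcal/mol, inside the class's margin of 0.3 kcal/mol; the nearer estimate is the class's.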